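How high is the barrier of the step `Fc1ccc([C:1]#[N+:9][O-:7])cc1.C[C:4]#[CH:6]>>C[c:4]1[o:7][n:9][c:1](-c2ccc(F)cc2)[cH:6]1`, and what does each number quoted as that barrier mean?

C1 carries a para-fluorophenyl ring and is bonded to N9, which is bonded to O7. N9 bears the formal positive charge and O7 the formal negative charge. On the other partner, C4 carries a methyl group and C6 carries a hydrogen. The bonds C1-C6 and O7-C4 form, and the product ring holds the five atoms C1, N9, O7, C4 and C6.

The step drawn here, read from left to right, is a 1,3-dipolar cycloaddition of a nitrile oxide to an alkyne.

The forecaster reasoned that the barrier would come mainly from the distortion needed to bend the linear dipole and the alkyne toward the cyclic geometry. It thought the fluorine at the para position would have a small net effect. It reasoned that the methyl group would be weakly activating and would add a small cost. The forecaster reasoned that two pi bonds would be traded for two sigma bonds and that an aromatic ring would be created. It expected that trade to leave the product strongly stabilized.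

The level is ωB97M-V/def2-TZVP//B3LYP-D3(BJ)/def2-SVP in the gas phase and the energies are given in electronic energy, unless something else is named; a barrier is counted from the separated molecules.

The calculation gives a 14.8 kcal/mol barrier in electronic energy above the separated molecules at ωB97M-V/def2-TZVP//B3LYP-D3(BJ)/def2-SVP in the gas phase. The blind forecast of 14.0 kcal/mol for the barrier in electronic energy above the separated molecules at ωB97M-V/def2-TZVP//B3LYP-D3(BJ)/def2-SVP in the gas phase lies 0.8 kcal/mol under the calculated value and counts as a hit.

Zero-point energy comes next, and the step has a 15.4 kcal/mol barrier in electronic energy with zero-point energy above the separated molecules at ωB97M-V/def2-TZVP//B3LYP-D3(BJ)/def2-SVP in the gas phase. Going from electronic energy to electronic energy with zero-point energy at B3LYP-D3(BJ)/def2-SVP in the gas phase moves the barrier, counted from the separated molecules, by 0.6 kcal/mol, which counts as about the same.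

Enthalpy brings a 15.0 kcal/mol barrier in enthalpy above the separated molecules at ωB97M-V/def2-TZVP//B3LYP-D3(BJ)/def2-SVP in the gas phase. Going from electronic energy to enthalpy at B3LYP-D3(BJ)/def2-SVP in the gas phase moves the barrier, counted from the separated molecules, by 0.2 kcal/mol, which counts as about the same.

Free energy then brings a 25.9 kcal/mol barrier in free energy (harmonic, 1 atm) above the separated molecules at ωB97M-V/def2-TZVP//B3LYP-D3(BJ)/def2-SVP in the gas phase. Going from electronic energy to free energy (harmonic, 1 atm) at B3LYP-D3(BJ)/def2-SVP in the gas phase raises the barrier, counted from the separated molecules, by 11.1 kcal/mol.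

The treatment of low modes after Grimme gives each vibration an entropy between that of a harmonic oscillator and that of a free rotor, closer to the rotor the softer the vibration, while zero-point energy and enthalpy stay harmonic. With that treatment the step has a 26.4 kcal/mol barrier in free energy (low modes after Grimme, 1 atm) above the separated molecules at ωB97M-V/def2-TZVP//B3LYP-D3(BJ)/def2-SVP in the gas phase.

A change of standard state gives a 24.0 kcal/mol barrier in free energy (harmonic, 1 M) above the separated molecules at ωB97M-V/def2-TZVP//B3LYP-D3(BJ)/def2-SVP in the gas phase for the harmonic treatment. For the low modes after Grimme, the same change gives a 24.5 kcal/mol barrier in free energy (low modes after Grimme, 1 M) above the separated molecules at ωB97M-V/def2-TZVP//B3LYP-D3(BJ)/def2-SVP in the gas phase.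

The step ends in the isoxazole ring of `Cc1cc(-c2ccc(F)cc2)no1`. The path has a reaction energy of -81.4 kcal/mol in electronic energy between the minima at the two ends of the path at ωB97M-V/def2-TZVP//B3LYP-D3(BJ)/def2-SVP in the gas phase. The geometry method gives a reaction energy of -76.1 kcal/mol in electronic energy between the minima at the two ends of the path at B3LYP-D3(BJ)/def2-SVP in the gas phase. The two sides have a reaction energy of -85.7 kcal/mol in electronic energy between the separate, relaxed molecules of the two sides at ωB97M-V/def2-TZVP//B3LYP-D3(BJ)/def2-SVP in the gas phase. The blind forecast of -66.0 kcal/mol for the reaction energy in electronic energy between the separate, relaxed molecules of the two sides at ωB97M-V/def2-TZVP//B3LYP-D3(BJ)/def2-SVP in the gas phase lies 19.7 kcal/mol over the calculated value.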